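`C1CC1c1c([C@]([O-:4])([NH2+:1]CCC)OCC(F)(F)F)cnn1-c1c2c([nH]c(cc2)=O)ccc1.c1ccc[nH:3][c:9]1=[O:10]`

How high is the barrier of the step below, and where does H3 stand between N3 and O4 at its transition state?

The forecaster could see the structures and the bonds that change, and it could see no number of the calculation. The reaction as drawn is `C1CC1c1c([C@]([O-:4])([NH2+:1]CCC)OCC(F)(F)F)cnn1-c1c2c([nH]c(cc2)=O)ccc1.c1ccc[nH:3][c:9]1=[O:10]>>c1(n(ncc1[C@](OCC(F)(F)F)([OH:4])[NH:1]CCC)-c1cccc2c1ccc([nH]2)=O)C1CC1.c1ccc[n:3][c:9]1[OH:10]`. The drawing shows a proton relay via 2-pyridone which converts a zwitterionic tetrahedral adduct into the neutral form. In the substrate a tetrahedral carbon bears N1, O4, the trifluoroethoxy oxygen and the pyrazole ring. N1 carries H1 and a positive charge, and O4 carries a negative charge. In the pyridone N3 carries H3, and C9 carries O10. The bonds O4-H3 and H1-O10 form, and the bonds N1-H1 and N3-H3 break. In the products O4 carries the former H3 and O10 carries the former H1, while N3 bears no hydrogen.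

The forecaster reasoned that the charge-separated adduct was a high-energy species in the gas phase. It pictured the pyridone as a shuttle that would bridge the two charged ends. It argued that the collapse of that charge separation should pay even for the hydroxy tautomer of the pyridone, which it mistook for the less favourable one, though in the gas phase that tautomer is slightly the more stable. The forecaster inferred that the barrier should reflect mainly the cost of stretching N1-H1 before O10 could accept H1. The forecaster expected the trifluoroethoxy group and the pyrazole to weaken the alkoxide O4 somewhat. It reasoned that O4 would remain a strong base toward H3. The forecaster expected H3 near the middle of the gap between N3 and O4. It expected H3 to lean somewhat toward O4 because the gap should be compressed and the oxygen should be the more compact and more basic partner.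

Both geometries and energies were produced by OrbMol v2 (a neural network potential). Counting starts at the minimum on the reactant side, with gas-phase electronic energy; at the start of the path the molecules lie together as one complex. The computation finds a -3.1 kcal/mol reaction energy, between the path's two minima, with the products together as one complex. For the barrier itself the answer is a 4.6 kcal/mol barrier, and the blind forecast of 4.0 kcal/mol for the barrier came out 0.6 kcal/mol too low. The start is one located arrangement of the partners, in one conformer, which need not be the lowest.

The geometry of the saddle point comes next. The bond orders are Wiberg values, computed with GFN2-xTB. Of the two bonds that form, the saddle point has O4-H3 with a bond order of 0.51 at the saddle point and H1-O10 with a bond order of 0.21. Of the two that break, it has N1-H1 with a bond order of 0.67 and N3-H3 with a bond order of 0.36. The carbon-oxygen bond of the pyridone appears as O10-C9 with a bond order of 1.38.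

Now the distances around H1. The reactant has N1-H1 measuring 1.05 Å at the reactant end of the path, and the saddle point has N1-H1 of length 1.11 Å at the saddle point. On the side of the pyridone oxygen the structure shows H1-O10 at 1.46 Å in the transition state, and the product has H1-O10 measuring 1.00 Å at the path's product end.

Then H3, seen from O4. The product has O4-H3 at 0.99 Å at the path's product end, and the saddle point has O4-H3 measuring 1.15 Å at the saddle point. The guess of 1.22 Å for O4-H3 came out 0.07 Å too long. Set beside the other new bond, O4-H3 in the transition structure, 1.15 Å, is shorter than H1-O10, 1.46 Å.

The remaining bond is N3-H3. Here the reactant has N3-H3 of length 1.05 Å at the reactant end, and the saddle point has an N3-H3 distance of 1.35 Å at the saddle. The forecast of 1.28 Å for N3-H3 was 0.07 Å too short. The potential imitates ωB97M-V in def2-TZVPD. The energy of the saddle point was lowered by three tenths of a kcal/mol, a shift fitted to DFT on steps of this kind. Electronic energies include no zero-point energy, while a hydrogen moves in this step.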